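`c1cc([C@H:2]([O:9][CH:5]=[CH2:6])[CH:1]=[CH2:7])co1`

What does swapping the 3-furyl group on C2 for a 4-pyridyl group do to this rearrangement?

Let us start with the drawings and take it slowly. The 3-furyl compound is `[CH2:6]=[CH:5][O:9][C@H:2]([CH:1]=[CH2:7])c1ccoc1` and the 4-pyridyl compound is `[CH2:6]=[CH:5][O:9][C@@H:2]([CH:1]=[CH2:7])c1ccncc1`. In both, C2 carries the ring group, one hydrogen, the oxygen O9 and the vinyl carbon C1. C1 is doubly bonded to the methylene end C7. O9 is bonded to C5, and C5 is doubly bonded to the methylene end C6. The products are `[O:9]=[CH:5][CH2:6][CH2:7]/[CH:1]=[CH:2]\c1ccoc1` and `[O:9]=[CH:5][CH2:6][CH2:7]/[CH:1]=[CH:2]\c1ccncc1`. Compare the two sides and you can list what happens: C6-C7 forms and O9-C2 breaks, while C5-O9 and C2-C1 rise to a double bond and C6-C5 and C1-C7 drop to a single bond. The varied group therefore sits directly on an atom that loses a bond, the carbon that O9 leaves.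

How high should the barrier be in each case? From the structures alone the forecaster pictured a deficit of electron density that would gather at C2 while O9 left. It reasoned that the 3-furyl group would act as a donor and would ease that deficit. It expected the 4-pyridyl group to act as an acceptor that would resist the loss of density at C2. The forecaster judged the conjugation of the two groups with the forming double bond to be comparable. The forecaster concluded that the 3-furyl member would have the lower barrier, and it guessed a value for the gap.

The level is ωB97M-V/def2-TZVP//B3LYP-D3(BJ)/def2-SVP in the gas phase and the energies are given in electronic energy, unless something else is named; a barrier is counted from the reactant at its lowest located minimum. Take the order of the two barriers: the blind forecast that the 3-furyl member would have the lower barrier holds: the barrier in electronic energy above the reactant at its lowest located minimum at ωB97M-V/def2-TZVP//B3LYP-D3(BJ)/def2-SVP in the gas phase for the 4-pyridyl member, 32.1 kcal/mol, is higher than that for the 3-furyl member, 31.0 kcal/mol. The blind forecast of 1.5 kcal/mol for the gap by which the 3-furyl member would lie below the other, both barriers taken in electronic energy above the reactant at its lowest located minimum at ωB97M-V/def2-TZVP//B3LYP-D3(BJ)/def2-SVP in the gas phase, came out 0.4 kcal/mol too large, which counts as a hit. From one member to the other, the barrier in electronic energy above the reactant at its lowest located minimum at ωB97M-V/def2-TZVP//B3LYP-D3(BJ)/def2-SVP in the gas phase of the 3-furyl member lies 1.1 kcal/mol below that of the 4-pyridyl member.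

Now look at each member's transition state. The group stands on C2. The bonds to ask about are therefore O9-C2, the one that touches that carbon, and then C6-C7, at the other end of the ring. By bond order is meant the Wiberg bond order in the IAO basis, at B3LYP-D3(BJ)/def2-SVP. How do these two bonds stand relative to each other? O9-C2 is further along than C6-C7 at the transition state of the 3-furyl member, and O9-C2 is further along than C6-C7 at the transition state of the 4-pyridyl member. Across the pair, the two members are about the same in the mean share of their change in bond order that the two forming and breaking bonds have made, the share of its change in bond order that C6-C7 has made, the share of its change in bond order that O9-C2 has made and the synchronicity, all at the transition state. On the position along the path, the transition state is central in both members.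

Where does the step end? Here the reaction energy in electronic energy between the separate, relaxed molecules of the two sides at ωB97M-V/def2-TZVP//B3LYP-D3(BJ)/def2-SVP in the gas phase for the 3-furyl member, -19.3 kcal/mol, is lower than that for the 4-pyridyl member, -18.0 kcal/mol.

Last comes the level that supplied the geometries, where the barrier in electronic energy above the reactant at its lowest located minimum at B3LYP-D3(BJ)/def2-SVP in the gas phase for the 4-pyridyl member, 25.8 kcal/mol, is higher than that for the 3-furyl member, 24.1 kcal/mol.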